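Which groups sit on and next to the reacting atoms in `C[C@@H:1]([CH2:9]C#N)[N+:7](C)(C)[O-:4]>>C/[CH:1]=[CH:9]\C#N.C[N:7](C)[OH:4]`? C1 is a stereocentre that bears a methyl group, one hydrogen, N7 and C9. C9 is a methylene carbon: it bears the cyano group and two hydrogens, one of which is the named H9. N7 bears two methyl groups besides C1 and O4, and it carries a formal positive charge. O4 is bonded to N7 alone and carries a formal negative charge.

The step drawn here, read from left to right, is a Cope elimination.

What kind of molecule is the reactant? It is a tertiary amine oxide, neutral overall, with its two formal charges on neighbouring atoms. Its carbon chain has four carbons, counting the methyl carbon on C1 and the carbon of the cyano group at its far end.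

Which bonds change, and between which atoms? Four bonds change. H9-C9 breaks and H9-O4 forms, which carries H9 from carbon to oxygen. C1-N7 breaks, and C9-C1 rises to a double bond. No bond of the cyano group or of the three methyl groups is among those that change.

What do the products bear that is new? One product is `C/[CH:1]=[CH:9]\C#N`, whose new double bond joins C1, with its methyl group, to C9, with its cyano group; as drawn, these two groups stand cis. The other product is `C[N:7](C)[OH:4]`, in which O4 now bears the former H9 and neither N7 nor O4 carries a formal charge.

Counted from the reactant at its lowest located minimum: electronic energies, gas phase, geometries from B3LYP-D3(BJ)/def2-SVP throughout. The barrier of this step: 11.5 kcal/mol at B3LYP-D3(BJ)/def2-SVP; 16.3 kcal/mol at ωB97M-V/def2-TZVP; the move, +4.8 kcal/mol. Its class, 58 steps computed alike, has a median of +9.1 kcal/mol for that change, with eight of ten from +4.8 kcal/mol to +12.4 kcal/mol: this step lies at the lower edge of that span. For a next step of this class computed alike: add the class's median to the barrier at B3LYP-D3(BJ)/def2-SVP and allow for 4.3 kcal/mol: so near the sum came to the barrier at ωB97M-V/def2-TZVP in eight of ten or more of these steps. Held against this step: the sum, 20.6 kcal/mol, lies 4.3 kcal/mol from the barrier at ωB97M-V/def2-TZVP, 16.3 kcal/mol: inside the allowance.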